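`C[S@:5](=O)[O:4][CH2:6][CH:1]=[CH2:7]`

C7-S5 has to be made and C6-O4 has to be broken in this reaction: `C[S@:5](=O)[O:4][CH2:6][CH:1]=[CH2:7]>>C[S@@:5](=O)([CH2:7][CH:1]=[CH2:6])=[O:4]`. As drawn, from left to right, this step is a [2,3] rearrangement of an allyl sulfinate to an allyl sulfone. The left-hand molecule is the allyl sulfinate: S5 carries a methyl group, a double-bonded oxygen and O4, and O4 links it to the allyl chain through C6. That chain runs from the methylene C6 to C1, which bears one hydrogen, and on to the methylene end C7, with the double bond between C1 and C7. The right-hand molecule is the allyl sulfone, where S5 carries the methyl group, two double-bonded oxygens and C7, a methylene joined to it by the new bond. C6 has lost its oxygen and is the methylene end of the chain. C7-C1 drops to a single bond, C1-C6 rises to a double bond, and O4-S5 rises to a double bond. Sulfur has three neighbours on the left and four on the right. Each reaction energy is taken between the reactant and the product, each at its lowest located minimum; one set of geometries, optimised at B3LYP-D3(BJ)/def2-SVP, serves both levels; all energies are electronic energies in the gas phase. The reaction energy of this step is 2.5 kcal/mol at B3LYP-D3(BJ)/def2-SVP, -12.7 kcal/mol at ωB97M-V/def2-TZVP; the shift is -15.2 kcal/mol; the two levels give the reaction energy opposite signs. Among the 97 steps counted for this class, the shift has a median of -14.6 kcal/mol, eight of ten from -15.5 kcal/mol to -13.5 kcal/mol; among those counted, this step lies inside that span. As to a further step of the class, its reaction energy at B3LYP-D3(BJ)/def2-SVP less 14.6 kcal/mol stands for the one at ωB97M-V/def2-TZVP, with a margin of 1.1 kcal/mol, that span's farthest reach from its median; what the margin covers is the shift's spread among the counted steps, not the error of either level. Applied to this step, the rule turns 2.5 kcal/mol into -12.1 kcal/mol (less 14.6 kcal/mol), where ωB97M-V/def2-TZVP gives -12.7 kcal/mol; 0.6 kcal/mol apart, inside the margin.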